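`COC(OC)[C@@:5]1(C)[CH2:8][C:6](=O)[O:2]1`

Keep your eye on C8-C6 and C5-O2 as you read this reaction: `COC(OC)[C@@:5]1(C)[CH2:8][C:6](=O)[O:2]1>>COC(OC)[C:5](C)=[CH2:8].O=[C:6]=[O:2]`. As drawn, from left to right, this step is a loss of carbon dioxide from a beta-lactone ([2+2] cycloreversion to an alkene). What is the reactant? It is a four-membered lactone ring of three carbons and one oxygen. Now read the connections: O2 is bonded to C5 and to C6, and C8 links C5 to C6. What sits on these atoms? C6 carries the carbonyl oxygen, C8 is a methylene carbon with two hydrogens, and C5 bears a methyl group and a dimethoxymethyl group, with its configuration drawn. What stands on the product side? There are two molecules. One is `[CH2:8]=[C:5](C)C(OC)OC`, an alkene with C8 as its methylene end and with both substituents on C5, which has no configuration left to draw. The other is `O=[C:6]=[O:2]`, carbon dioxide, built from C6, O2 and the carbonyl oxygen. Which bonds are gone? C8-C6 breaks, and C5-O2 breaks. What is new? No pair of atoms that stood apart in the reactant is joined in the products. C8-C5 rises to a double bond, and O2-C6 rises to a double bond.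

The comparison is of electronic energies in the gas phase; only the level of the energy changes: the geometries are those of B3LYP-D3(BJ)/def2-SVP; reaction energies are differences between the separate, relaxed molecules of the two sides. This step's reaction energy reads -5.5 kcal/mol at M06-2X/def2-TZVP and -4.0 kcal/mol at ωB97M-V/def2-TZVP: a shift of +1.5 kcal/mol. Within the class, over 172 counted steps, the shift has its median at +1.9 kcal/mol; +1.2 kcal/mol to +2.3 kcal/mol holds eight of ten; this step is among those counted and lies inside that span. As to a further step of the class, add 1.9 kcal/mol to its reaction energy at M06-2X/def2-TZVP to estimate the one at ωB97M-V/def2-TZVP; the margin is 0.7 kcal/mol, that span's farthest reach from its median; such a margin covers the move from one level to the other and says nothing of the error left at the second. This step by the rule: -5.5 kcal/mol plus 1.9 kcal/mol comes to -3.6 kcal/mol, against -4.0 kcal/mol at ωB97M-V/def2-TZVP; the difference, 0.4 kcal/mol, is inside the margin.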